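Let us start where the path starts, at the reactant end, with every bond still as drawn. You have `N[CH:3]1C[N:4]=[N:1]C[C:7]1=O`, a six-membered ring. Walk round it with me. C3 is the carbon that bears the amino group, and it is bonded to C7, the carbonyl carbon. From C3 a methylene group leads on to N4. N4 is double-bonded to N1, and from N1 a second methylene group leads back to C7. That closes the ring.

Now look at the product, `N[CH:3]1C[N:4]1[N:1]1C[C:7]1=O`. What do you see? Two three-membered rings, joined through the bond between the two nitrogens. One ring holds C3, its methylene neighbour and N4. The other holds N1, its methylene neighbour and C7, which keeps its oxygen.

Which bonds have to change to get from one drawing to the other? C3-C7 breaks. C3-N4 forms, and C7-N1 forms. N1-N4 drops to a single bond. The four labelled atoms C3, C7, N1 and N4 are the reacting atoms, and at the transition state they form a ring of four atoms.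

That leaves you with questions which the drawings alone leave open. How high is the climb? Where on the path does the transition state lie? And does the old carbon-carbon bond give way in step with the new bond from C3, or is there an order between them?

Two conventions are needed for what comes next. For the bonds, by bond order is meant the Wiberg bond order in the IAO basis, by charge the IAO charge. For the energies, the level is B3LYP-D3(BJ)/def2-SVP in the gas phase and the energies are given in electronic energy, unless something else is named; a barrier is counted from the minimum at the reactant end of the path.

Now walk along the path. At the first stop, keep your eye on three distances: the old bond between the two carbons, and the two gaps between carbon and nitrogen that are to close. In the calculation, 25% into the stretch of the path in which the bonds change, the electronic energy at B3LYP-D3(BJ)/def2-SVP in the gas phase stands at 62.5 kcal/mol above the minimum at the reactant end of the path; C3-N4 is 2.22 Å long (bond order 0.06), C7-N1 is 1.94 Å long (0.15), C3-C7 is 2.03 Å long (0.61).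

Where is the top? The computed path says that the transition state comes at 51% of the stretch of the path in which the bonds change. And how high is it? The climb to that point comes out as a barrier in electronic energy above the minimum at the reactant end of the path at B3LYP-D3(BJ)/def2-SVP in the gas phase that comes to 93.9 kcal/mol. On the same geometries, a second level yields a barrier in electronic energy above the minimum at the reactant end of the path at ωB97M-V/def2-TZVP//B3LYP-D3(BJ)/def2-SVP in the gas phase that comes to 98.1 kcal/mol.

Go on past the top and look at the same three pairs of atoms again, on the product side of the saddle. What is left between the two carbons, and what do the two new contacts to nitrogen look like there? Here 76% into the stretch of the path in which the bonds change, the electronic energy at B3LYP-D3(BJ)/def2-SVP in the gas phase stands at 80.1 kcal/mol above the minimum at the reactant end of the path; C3-N4 is 1.90 Å long (bond order 0.60), C7-N1 is 1.42 Å long (0.93), C3-C7 is 2.58 Å long (0.04).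

You still have the question of order to settle. Take the bond that opens and the bond that C3 makes to nitrogen, and ask how the two run against each other on the way. For this pair the answer is that along the path C3-N4 lags behind C3-C7.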